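The step `FC(F)(F)O[c:2]1nc[cH:9][n:8][n:5]1.Clc1ccc(C[C:4]#[CH:6])cc1>>FC(F)(F)O[c:2]1nc[cH:9][cH:6][c:4]1Cc1ccc(Cl)cc1.[N:8]#[N:5]` asks for four bond changes. C2-C4 forms and C9-C6 forms, while C2-N5 breaks and N8-C9 breaks. In the six-membered ring of `FC(F)(F)O[c:2]1nc[cH:9][n:8][n:5]1`, C2 carries the trifluoromethoxy group and is bonded to N5; N5 is bonded to N8, and N8 to C9, which bears a hydrogen. The ring links C2 and C9 through the pair N5 and N8 on one side and through the remaining nitrogen and carbon on the other. In `[CH:6]#[C:4]Cc1ccc(Cl)cc1`, C4 carries the chlorobenzyl group and C6 is the terminal carbon with its hydrogen. With C2 bonded to C4 and C9 bonded to C6, the ring of the product is again six-membered: C2, C4, C6, C9 and the remaining nitrogen and carbon. N5 and N8 leave as dinitrogen.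

As drawn, from left to right, this step is a Diels-Alder reaction of a triazine or pyridazine with an alkyne in which dinitrogen leaves in the same kinetic step. From the saddle point the path followed at this level leads down to the aromatic ring and dinitrogen and passes the bicyclic adduct's geometry without stopping at a minimum.

The saddle point and the minima on both sides were optimised at B3LYP-D3(BJ)/def2-SVP in the gas phase; each of the other levels is a single point on those structures. How high is the barrier at the level of the optimisation? What number does the same saddle point give at B3LYP/def2-SVP, and what at M06-2X/def2-TZVP? And what reaction energy stands beside each barrier?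

Unless the sentence names something else, read every energy as electronic energy at B3LYP-D3(BJ)/def2-SVP in the gas phase and every barrier as measured from the separated molecules. For the optimised structures themselves, the calculation gives a barrier of 17.8 kcal/mol in electronic energy above the separated molecules at B3LYP-D3(BJ)/def2-SVP in the gas phase. Beside this barrier stands a reaction energy of -102.7 kcal/mol in electronic energy between the separate, relaxed molecules of the two sides at B3LYP-D3(BJ)/def2-SVP in the gas phase.

Next is the single point that keeps the basis set of the optimisation. It comes out with a barrier of 30.2 kcal/mol in electronic energy above the separated molecules at B3LYP/def2-SVP//B3LYP-D3(BJ)/def2-SVP in the gas phase. The two sides of the step are then separated by a reaction energy of -97.8 kcal/mol in electronic energy between the separate, relaxed molecules of the two sides at B3LYP/def2-SVP//B3LYP-D3(BJ)/def2-SVP in the gas phase. From B3LYP-D3(BJ)/def2-SVP to B3LYP/def2-SVP//B3LYP-D3(BJ)/def2-SVP the barrier, counted from the separated molecules, rises by 12.4 kcal/mol; both barriers are in electronic energy in the gas phase.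

The remaining single point changes functional and basis set alike. On the same structures it yields a barrier of 23.7 kcal/mol in electronic energy above the separated molecules at M06-2X/def2-TZVP//B3LYP-D3(BJ)/def2-SVP in the gas phase. The two sides of the step now stand at a reaction energy of -101.8 kcal/mol in electronic energy between the separate, relaxed molecules of the two sides at M06-2X/def2-TZVP//B3LYP-D3(BJ)/def2-SVP in the gas phase. From B3LYP-D3(BJ)/def2-SVP to M06-2X/def2-TZVP//B3LYP-D3(BJ)/def2-SVP the barrier, counted from the separated molecules, rises by 5.9 kcal/mol; both barriers are in electronic energy in the gas phase.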